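Let us write the step on the board and read it slowly: `C[CH2:3][C:8](C)(C)[O:6]O>>C[C@H:3]([O:6]O)[CH:8](C)C`. The forecaster reasoned that a hydrogen and a hydroperoxy group would swap carbons here in a single four-center event. In labels, the drawing has C3-H3 and C8-O6 break, and C8-H3 and C3-O6 form. On the left, C8 carries two methyl groups and the hydroperoxy group, and C3 carries one methyl group and two hydrogens, H3 among them. On the right, the hydroperoxy group stands on C3 and the former H3 stands on C8.

The forecaster pictured the hydrogen and the oxygen both bridging the two carbons in the transition state. It reasoned that nothing would leave as a fragment and that no radical would be released. It argued that no lone pair on the oxygen would be placed to help. The forecaster thought the step would have to pay for a carbon-hydrogen bond and a carbon-oxygen bond partly broken at once. The forecaster judged that the bridging hydrogen would find scant stabilization in a three-center arrangement. An uphill direction should add to the cost, with a carbon-oxygen bond on a tertiary carbon traded for one on a secondary carbon. The forecaster expected a barrier above those of ordinary hydrogen transfers. The forecaster reasoned that a four-center exchange would force a roughly symmetric geometry, with the hydrogen near the middle between C3 and C8. It concluded that the transition state would be central. It expected the forming C8-H3 bond to be clearly stretched beyond a normal carbon-hydrogen bond. It expected the breaking C8-O6 bond to be stretched beyond its equilibrium value as well.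

Let us go to the calculation and begin with the motion at the saddle point, which has a single imaginary frequency of 1333i cm-1. Of the stretching of the four forming and breaking bonds in the imaginary mode, C8-H3 makes up 50%. Alongside that stands the other bond to the moving hydrogen: of the stretching of the four forming and breaking bonds in the imaginary mode, C3-H3 makes up 41%.

We go on to the distances, one bond at a time. The path ends with C8-H3 measuring 1.11 Å at the product end of the path, and the saddle point has C8-H3 measuring 1.53 Å at the transition state. The forecast of 1.40 Å for C8-H3 was 0.13 Å too short. Staying on the same carbon, the path opens with C8-O6 measuring 1.44 Å at the reactant end of the path, and the saddle point has C8-O6 measuring 2.42 Å at the transition state. The forecast of 1.90 Å for C8-O6 was 0.52 Å too short. The other pair on the board, around C3, stands at C3-H3 measuring 1.34 Å and C3-O6 measuring 2.14 Å. For scale we write beside them C3-H3 measuring 1.10 Å at the reactant end of the path and C3-O6 measuring 1.43 Å at the product end of the path.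

Distances are one ruler, and we now take up a second. The bond orders are of Wiberg's kind, in the IAO basis and the charges are IAO charges. At the saddle point we read C8-H3 with a bond order of 0.33 at the transition state and C3-O6 with a bond order of 0.22. For the two bonds that break, the bond order of C8-O6 at the transition state, 0.19, is smaller than that of C3-H3, 0.49. We take the progress bond by bond. C8-O6 has covered 82% of the way to its product bond order at the transition state. C3-H3 has covered 48% of the way to its product bond order, and C8-H3 has covered 35% of the way to its product bond order. C3-O6 has covered 22% of the way to its product bond order. Over the whole set, the four forming and breaking bonds have made 47% of their change in bond order on average. The blind forecast that the transition state would be central holds: the transition state is central.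

As for the course of the event, the path has a single stage, and along the path C8-O6 changes before C3-O6. The moving hydrogen has its own entry: along the path C3-H3 and C8-H3 change together.

Charges come next, each beside its value in the reactant. We set -0.25 e on O6 at the reactant end of the path beside -0.54 e on O6 at the transition state. The same pairing for the other carbon gives -0.24 e on C3 at the reactant end of the path and -0.03 e on C3 at the transition state.

Time to talk energy. The level is B3LYP-D3(BJ)/def2-SVP in the gas phase and the energies are given in electronic energy, unless something else is named; a barrier is counted from the minimum at the reactant end of the path. For the two ends we write down a reaction energy in electronic energy between the minima at the two ends of the path at B3LYP-D3(BJ)/def2-SVP in the gas phase that comes to 3.6 kcal/mol. For the saddle point, one functional gives a 95.6 kcal/mol barrier in electronic energy above the minimum at the reactant end of the path at M06-2X/def2-TZVP//B3LYP-D3(BJ)/def2-SVP in the gas phase. Next comes a 93.2 kcal/mol barrier in electronic energy above the minimum at the reactant end of the path at ωB97M-V/def2-TZVP//B3LYP-D3(BJ)/def2-SVP in the gas phase. Last on the board goes a 92.3 kcal/mol barrier in electronic energy above the minimum at the reactant end of the path at B3LYP-D3(BJ)/def2-SVP in the gas phase. The blind forecast of 55.0 kcal/mol for the barrier in electronic energy above the minimum at the reactant end of the path at B3LYP-D3(BJ)/def2-SVP in the gas phase was 37.3 kcal/mol too low.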